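`Clc1ccc([C:7]2=[CH:4][CH2:8][CH2:6]2)cc1>>Clc1ccc([C:7]([CH:4]=[CH2:8])=[CH2:6])cc1`

`O=C(C(F)(F)F)[C:7]1=[CH:4][CH2:8][CH2:6]1>>O=C(C(F)(F)F)[C:7]([CH:4]=[CH2:8])=[CH2:6]`

The two reactions drawn here belong to one class: read from left to right, each is an electrocyclic ring opening of a cyclobutene.

One change separates the two structures: the group on C7. In the 4-chlorophenyl member, C7 carries a benzene ring through one ring carbon, with chlorine on the ring carbon opposite that attachment. In the trifluoroacetyl member, C7 carries a carbonyl carbon, and that carbon also bears a trifluoromethyl group. The rest of the reactant is shared: a four-membered carbon ring with C7 double-bonded to C4, C4 joined to C8, C8 joined to C6, and C6 joined back to C7. C4 has one hydrogen, C8 and C6 have two each, and C7 has none.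

The bond changes are the same in both reactions. C8-C6 breaks and the ring opens. No two atoms that were apart become bonded. C8-C4 rises to a double bond, C7-C6 rises to a double bond, and C4-C7 drops to a single bond.

The varied group sits directly on C7, a reacting atom that keeps both its ring neighbours. C7 is bonded to C6, one end of the breaking bond. Each product is an open-chain diene with C6 and C8 as methylene ends and the group still on C7.

The barriers are told in electronic energy, in the gas phase; both members' barriers are counted from the reactant at its lowest located minimum; one set of geometries, from B3LYP-D3(BJ)/def2-SVP, serves both levels; two barriers that lie 1.0 kcal/mol or less apart count as too close to call.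

At B3LYP-D3(BJ)/def2-SVP the barrier is 35.5 kcal/mol for the 4-chlorophenyl member and 34.1 kcal/mol for the trifluoroacetyl member: the two lie 1.4 kcal/mol apart, and the trifluoroacetyl member has the lower barrier.

The 4-chlorophenyl member comes to a barrier of 33.2 kcal/mol at B3LYP-D3(BJ)/def2-TZVP, the trifluoroacetyl member to one of 32.2 kcal/mol; with 1.0 kcal/mol between the two, the barriers are too close to call.

From B3LYP-D3(BJ)/def2-SVP to B3LYP-D3(BJ)/def2-TZVP the 4-chlorophenyl member's barrier moves by -2.3 kcal/mol and the trifluoroacetyl member's by -1.9 kcal/mol; taken as the trifluoroacetyl member's barrier less the 4-chlorophenyl member's, the gap is -1.4 kcal/mol at B3LYP-D3(BJ)/def2-SVP and -1.0 kcal/mol at B3LYP-D3(BJ)/def2-TZVP, a move of 0.4 kcal/mol.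

Across 177 counted pairs of 120 reactions in this class, a single barrier moves by a median of 2.2 kcal/mol, the gap of a pair by a median of 0.1 kcal/mol, signs left aside; eight of ten gaps keep within 0.4 kcal/mol; of the 110 pairs whose gap is called at B3LYP-D3(BJ)/def2-SVP, the order is kept at B3LYP-D3(BJ)/def2-TZVP by 98, turned round by none and too close to call for 12; this pair is among those counted.

Should a further pair of this class come up, the gap at B3LYP-D3(BJ)/def2-SVP stands for the gap at B3LYP-D3(BJ)/def2-TZVP, give or take 0.4 kcal/mol in eight cases of ten; a single barrier is another matter: its median move, 2.2 kcal/mol, is at least twice the gap's, 0.1 kcal/mol; these numbers are on the change of level alone, not on how true either level is.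

Worked on this pair: a move of 0.4 kcal/mol, within the 0.4 kcal/mol that eight of ten keep; the order of the two is called at B3LYP-D3(BJ)/def2-SVP and too close to call at B3LYP-D3(BJ)/def2-TZVP.

How often such an estimate holds was counted on some computed cases of the class; for further cases it may hold less often.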